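Student: For `CC(=O)/[CH:4]=[N+:2](/C)[O-:6].FC(F)(F)[C:7]#[CH:9]>>CC(=O)[C@@H:4]1[N:2](C)[O:6][CH:9]=[C:7]1C(F)(F)F`, which bonds have to be made and broken, and what barrier does the calculation give?

Tutor: Two bonds have to be made, C4-C7 and O6-C9, and none is broken outright as drawn. The step drawn here, read from left to right, is a 1,3-dipolar cycloaddition of a nitrone to an alkyne. Let us take the two molecules in turn. The nitrone is `CC(=O)/[CH:4]=[N+:2](/C)[O-:6]`. Its carbon C4 carries one hydrogen and an acetyl group and is doubly bonded to N2. N2 carries a methyl group and O6; as drawn, N2 bears a formal positive charge and O6 a formal negative charge. The alkyne is `FC(F)(F)[C:7]#[CH:9]`. Its triple bond joins C7, which carries the trifluoromethyl group, to C9, which carries one hydrogen. Now pair up the ends. C4, the carbon end of the nitrone, bonds to C7, the alkyne carbon with the trifluoromethyl group. O6, the oxygen end, bonds to C9, the alkyne carbon with the hydrogen. In the same step, C4-N2 drops to a single bond and C7-C9 drops to a double bond. O6 and N2 are joined by a single bond on both sides as drawn. The product, `CC(=O)[C@H:4]1[C:7](C(F)(F)F)=[CH:9][O:6][N:2]1C`, holds a new ring of five atoms, closed by C4-C7 and O6-C9. In that ring C4 is a stereocentre bearing the acetyl group and one hydrogen, C7 and C9 share the double bond, and N2 and O6 carry no formal charge. Barriers from the separated molecules, in electronic energy, in the gas phase, on geometries optimised at B3LYP-D3(BJ)/def2-SVP. 12.7 kcal/mol at B3LYP/def2-SVP, 4.8 kcal/mol at B3LYP-D3(BJ)/def2-SVP: this step's barrier moves by -7.9 kcal/mol between the two. Over 194 steps of the class, computed alike, that change has a median of -7.7 kcal/mol; its middle eight tenths run from -9.1 kcal/mol to -6.1 kcal/mol: this step lies inside that span. In eight of ten or more of these steps the class's median, added to the barrier at B3LYP/def2-SVP, gave the barrier at B3LYP-D3(BJ)/def2-SVP to within 1.6 kcal/mol: on a next step of the class computed alike allow for that much. Tried on this step: 5.0 kcal/mol expected, 4.8 kcal/mol found at B3LYP-D3(BJ)/def2-SVP: off by 0.2 kcal/mol, inside the allowance.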